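Begin with what the forecaster could see, and with what it could not. It could see the structures, the bonds that change, the level, the medium and the question asked. It could not see a single number from the calculation. So put yourself in its place and look at the reaction as drawn: `F[C:3]([CH:4]=[CH2:1])=[CH2:8].Fc1cc(F)cc(C[CH:9]=[O:6])c1>>Fc1cc(F)cc(C[C@H:9]2[CH2:8][C:3](F)=[CH:4][CH2:1][O:6]2)c1`.

As drawn, from left to right, this step is a hetero-Diels-Alder reaction of a diene with a heterodienophile.

Partner A is `[CH2:1]=[CH:4][C:3](=[CH2:8])F`, which bears C1, C3, C4 and C8, and partner B is `[O:6]=[CH:9]Cc1cc(F)cc(F)c1`, which bears O6 and C9.

What can you read off the drawing? Fluorine sits on C3, and C1 and C8 are the two ends of the diene. C9 is the aldehyde carbon, and it carries a methylene group that leads to a difluorophenyl ring. Two bonds form, C8-C9 and C1-O6, and they close a six-membered ring. C3-C4 rises to a double bond. C8-C3 drops to a single bond, C4-C1 drops to a single bond, and C9-O6 drops to a single bond.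

Now, what would someone reason from this alone? The forecaster reasoned that the aldehyde would be a poor dienophile on its own, with no catalyst or Lewis acid present. It expected the barrier to stand above that of an all-carbon reaction with an activated partner.

And the two new bonds? The forecaster thought the fluorine on C3 would donate through its lone pairs and raise the electron density at C8. It expected C8 to be the nucleophilic end of the diene and to pair with the electrophilic carbonyl carbon C9. The oxygen should then bond to the less activated end, C1. The forecaster concluded that C8-C9 should be further along and that the oxygen should hang back. It expected a definite length for each forming bond, with C1-O6 the longer.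

Where on the path should the saddle point stand? From the energy profile it expected, the forecaster concluded that the transition state should lie in the middle, neither reactant-like nor product-like.

Now open the calculation. You need one convention before any energy appears: unless the sentence names something else, read every energy as electronic energy at ωB97M-V/def2-TZVP on geometries from B3LYP-D3(BJ)/def2-SVP in the gas phase and every barrier as measured from the separated molecules.

How high is the climb? Several levels of theory speak to that, so take them in turn: the barrier in electronic energy above the separated molecules in the gas phase, always with the saddle point and the minima on both sides as optimised at B3LYP-D3(BJ)/def2-SVP, comes to 16.0 kcal/mol at B3LYP-D3(BJ)/def2-SVP, 21.0 kcal/mol at B3LYP-D3(BJ)/def2-TZVP, 21.3 kcal/mol at M06-2X/6-311+G(d,p), 19.1 kcal/mol at ωB97X-D/def2-SVP and 22.7 kcal/mol at ωB97M-V/def2-TZVP. The blind forecast of 28.0 kcal/mol for the barrier in electronic energy above the separated molecules at ωB97M-V/def2-TZVP//B3LYP-D3(BJ)/def2-SVP in the gas phase came out 5.3 kcal/mol too high.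

What does the climb consist of? Look at each partner in its transition-state shape. The electronic distortion energy of partner A at B3LYP-D3(BJ)/def2-SVP in the gas phase, 27.2 kcal/mol, is larger than that of partner B, 15.8 kcal/mol. Against that cost, the calculation sets an electronic interaction energy of -27.1 kcal/mol between the two distorted partners at the transition state at B3LYP-D3(BJ)/def2-SVP in the gas phase.

What about the frontier orbitals of the separate partners? The gap from the HOMO of partner A to the LUMO of partner B at B3LYP-D3(BJ)/def2-SVP, 5.6 eV, and the gap from the HOMO of partner B to the LUMO of partner A at B3LYP-D3(BJ)/def2-SVP, 5.7 eV, are about the same.

And where does the path end? The two sides of the reaction are separated by a -29.2 kcal/mol reaction energy at ωB97M-V/def2-TZVP//B3LYP-D3(BJ)/def2-SVP in the gas phase, in electronic energy, between the separate, relaxed molecules of the two sides.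

Turn now to the saddle point itself. It is endo, and the reacting atoms form a ring of six atoms. How long are the forming bonds there? Take the carbon-carbon bond, where the optimised structure has C8-C9 at 2.00 Å at the transition state. The forecast of 2.05 Å for C8-C9 came out 0.05 Å too long, which counts as a hit.

Now the carbon-oxygen bond, where the same structure has C1-O6 at 2.09 Å. The forecast of 2.25 Å for C1-O6 came out 0.16 Å too long.

For scale, look at the finished ring, which has C8-C9 at 1.54 Å at the product end of the path. Its other new bond is C1-O6 at 1.42 Å.

Lengths are one yardstick, and you can use a second one. Here is how to read it: by bond order is meant the Wiberg bond order in the IAO basis, by charge the IAO charge, at B3LYP-D3(BJ)/def2-SVP.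

Does electron density move between the partners on the way up? Partner A has given up 0.23 e of charge at the transition state, and partner B has taken up 0.23 e of charge at the transition state.

Does the path pause anywhere between the two ends? The path runs in one stage.

Finally, how far have the bonds come at the saddle point? The optimised structure shows C8-C9 with a bond order of 0.50 at the transition state and C1-O6 with a bond order of 0.32. The calculation also assigns a synchronicity of 0.78 at the transition state. On the scale of each bond's whole journey, C8-C9 stands at 51% of its change in bond order at the transition state, and C1-O6 stands at 33% of its change in bond order. The two forming bonds have made 42% of their change in bond order on average. The blind forecast that the transition state would be central holds: this is a central transition state.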